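Let us write on the board what the forecaster saw: `O[C@H]1CC[C@]2([C@H](C1(C)C)CCC(=C2Cc1c(O)[c:3]([O:2][C:5]([CH:6]=[CH2:9])(C)C)[cH:10][cH:7][cH:8]1)C)C>>C1(O)[C:3]([C@H:10]([CH:7]=[CH:8]C=1CC1[C@@]2([C@@H](CCC=1C)C([C@@H](O)CC2)(C)C)C)[CH2:9][CH:6]=[C:5](C)C)=[O:2]`. As drawn, the step is a Claisen shift of an allyl aryl ether. The forecaster reasoned at once that the step should pay for giving up the benzene ring.

We read the drawing slowly. On the left, O2 joins the ring carbon C3 to C5, and C5 carries two methyl groups and the vinyl group C6-C9. C10 is the ring carbon next to C3 that bears a hydrogen. On the right, C9-C10 forms and C5-O2 breaks. O2-C3 becomes a double bond, C6-C5 rises to a double bond, and C9-C6 becomes single. In the product, C10 is a saturated ring carbon with a hydrogen and the chain through C9 on it.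

Now we go back to the forecaster's reasoning on the barrier. The forecaster reasoned that the two methyl groups on C5 should weaken the carbon-oxygen bond. It argued that they should also stabilize partial cationic or radical character at C5 in the transition state. The forecaster concluded that the barrier should come down on that account. The forecaster assumed that the neighbouring hydroxyl would help slightly through its contact with O2. The forecaster thought the large substituent on the ring too remote to matter.

For the geometry, the forecaster pictured a dissociative transition state, more so with a tertiary carbon on the oxygen. It reasoned that C5-O2 would be stretched and that C9-C10 would remain long because a weak new bond should suffice.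

A neural network potential named OrbMol v2 supplied geometries and energies. We now ask the calculation, where gas-phase electronic energy is meant, counted from the starting minimum, except where stated.

How high is the step? The computation shows a barrier of 30.0 kcal/mol. The blind guess of 31.0 kcal/mol for the barrier lay 1.0 kcal/mol too high. Next on the board comes a reaction energy of 4.9 kcal/mol, between the path's two minima. One initial conformer underlies the barrier.

We turn to the bonds themselves, and bond orders are Wiberg's, computed with GFN2-xTB. Inside the ring, the saddle point has C3-C10 with a bond order of 1.22 in the transition state, C10-C7 with a bond order of 1.28 and C7-C8 with a bond order of 1.57. At the oxygen, we write down O2-C3 with a bond order of 1.41. The allyl part carries C6-C5 with a bond order of 1.40 and C9-C6 with a bond order of 1.50.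

Now the bond that breaks. The saddle point has C5-O2 with a bond order of 0.26. The reactant has a C5-O2 distance of 1.46 Å at the start of the path, and the saddle point has C5-O2 of length 2.14 Å in the transition state. The forecast of 2.40 Å for C5-O2 ended up 0.26 Å too long.

That leaves the bond that forms. The saddle point has C9-C10 with a bond order of 0.30. The product has C9-C10 measuring 1.57 Å at the product end of the path, and the saddle point has a C9-C10 length of 2.21 Å at the transition state. The guess of 2.45 Å for C9-C10 proved 0.24 Å too long. The potential approximates ωB97M-V/def2-TZVPD. To agree with DFT on similar steps, the energy of the saddle point was lowered by three tenths of a kcal/mol.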